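The ring of atoms in which the bonds change can be read from the reaction as drawn, `C/[CH:8]=[CH:6]/[CH:5]=[CH:2]/c1ccccc1.FC[CH:9]=[O:7]>>C[C@H:8]1[CH:6]=[CH:5][C@@H:2](c2ccccc2)[O:7][C@@H:9]1CF`. At the saddle point the reacting atoms C8, C6, C5, C2, O7 and C9 form a ring of six atoms, and the transition state is exo. As drawn, from left to right, this step is a hetero-Diels-Alder reaction of a diene with a heterodienophile. Two bonds form, C8-C9 and C2-O7. C6-C5 rises to a double bond, while C8-C6, C5-C2 and C9-O7 each drop to a single bond.

What has to be known before any barrier can be quoted? To begin with, where its structures come from. The saddle point and the minima on both sides were optimised at B3LYP-D3(BJ)/def2-SVP, and each further level is a single point on those geometries. Unless something else is named, an energy here is an electronic energy at B3LYP-D3(BJ)/def2-SVP in the gas phase and a barrier is counted from the separated molecules.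

How high does the saddle point stand, and where does the product lie relative to the reactants? For the height, the calculation has an 18.4 kcal/mol barrier above the separated molecules, in electronic energy at B3LYP-D3(BJ)/def2-SVP in the gas phase. Between the two sides of the step stands a reaction energy of -23.3 kcal/mol between the separate, relaxed molecules of the two sides, in electronic energy at B3LYP-D3(BJ)/def2-SVP in the gas phase.

Are these numbers tied to the level that produced the structures? What does M06-2X/6-31G(d) say? The answer is a 20.9 kcal/mol barrier above the separated molecules, in electronic energy at M06-2X/6-31G(d)//B3LYP-D3(BJ)/def2-SVP in the gas phase. For the two sides it yields a reaction energy of -31.1 kcal/mol between the separate, relaxed molecules of the two sides, in electronic energy at M06-2X/6-31G(d)//B3LYP-D3(BJ)/def2-SVP in the gas phase. With B3LYP-D3(BJ)/def2-SVP as the reference, M06-2X/6-31G(d)//B3LYP-D3(BJ)/def2-SVP gives a barrier, counted from the separated molecules, that is 2.5 kcal/mol higher, in electronic energy in the gas phase.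

What happens when the same functional meets a different basis set, as in M06-2X/def2-TZVP? This single point brings a 25.0 kcal/mol barrier above the separated molecules, in electronic energy at M06-2X/def2-TZVP//B3LYP-D3(BJ)/def2-SVP in the gas phase. The two sides now stand at a reaction energy of -24.7 kcal/mol between the separate, relaxed molecules of the two sides, in electronic energy at M06-2X/def2-TZVP//B3LYP-D3(BJ)/def2-SVP in the gas phase. With B3LYP-D3(BJ)/def2-SVP as the reference, M06-2X/def2-TZVP//B3LYP-D3(BJ)/def2-SVP gives a barrier, counted from the separated molecules, that is 6.6 kcal/mol higher, in electronic energy in the gas phase.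

One question remains: what does a different functional on that basis set give, in PBE0-D3(BJ)/def2-TZVP? The last single point has a 20.6 kcal/mol barrier above the separated molecules, in electronic energy at PBE0-D3(BJ)/def2-TZVP//B3LYP-D3(BJ)/def2-SVP in the gas phase. Beside it comes a reaction energy of -24.9 kcal/mol between the separate, relaxed molecules of the two sides, in electronic energy at PBE0-D3(BJ)/def2-TZVP//B3LYP-D3(BJ)/def2-SVP in the gas phase. With B3LYP-D3(BJ)/def2-SVP as the reference, PBE0-D3(BJ)/def2-TZVP//B3LYP-D3(BJ)/def2-SVP gives a barrier, counted from the separated molecules, that is 2.2 kcal/mol higher, in electronic energy in the gas phase.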